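How high is the barrier for this step, and how long are the two changing bonds at its transition state: `Cn1nc[c:8]([Cl:6])c1-c1cc(C(=O)N[C@@H]2CNCC[C@@H]2c2ccc(F)c(F)c2)oc1Cl.c1cc[n-:7]c1>>Cn1nc[c:8](-[n:7]2cccc2)c1-c1cc(C(=O)N[C@@H]2CNCC[C@@H]2c2ccc(F)c(F)c2)oc1Cl.[Cl-:6]`?

Seeing only these structures, the forecaster thought of C8 at once as the most electron-rich carbon of its ring. It reasoned that no strong group on that ring would hold added charge. It reasoned that only the neighbouring furan ring and the ring nitrogens could offer mild help.

Now read the drawing for yourself. In the substrate, Cl6 is bonded to C8, a carbon of a five-membered ring with two adjacent nitrogens; in the pyrrolide, N7 carries the formal negative charge. On the right-hand side, C8-N7 forms, C8-Cl6 breaks, and chloride stands as a separate ion. The change drawn is an attack of an anion at an aromatic carbon that carries a halogen.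

The forecaster expected an addition intermediate to be unlikely and pictured the transition state as a poorly stabilised adduct. It judged that disturbing the ring at that carbon would be costly. The forecaster expected the strong attraction between the anion and the large polar substrate to offset that cost. It argued that bringing two species together would cost free energy in its turn. The forecaster concluded that a positive barrier would remain. For the geometry, the forecaster expected C8-Cl6 to be clearly stretched from its normal length. It expected C8-N7 to be largely formed but long at the transition state.

Now to the calculation. The origin of energies and structures is OrbMol v2, which is a neural network potential. For everything below, the zero is the isolated molecules, with gas-phase free energy (low modes treated after Grimme, 298 K, 1 atm).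

So how high? The calculation finds a 26.4 kcal/mol barrier. The blind guess of 24.0 kcal/mol for the barrier lay 2.4 kcal/mol too low. The step as a whole carries a reaction energy of -30.9 kcal/mol, between the separated, relaxed molecules of both sides. A single initial conformer lies behind the barrier.

Your second question concerns the two bonds, so let us take them one at a time. GFN2-xTB supplied both the charges and the Wiberg bond orders. In the calculation we meet C8-N7 at 1.40 Å at the path's product end. Then comes C8-N7 at 1.88 Å at the transition state, with a bond order of 0.46 for C8-N7. The guess of 1.80 Å for C8-N7 came out 0.08 Å too short. For the other bond we meet C8-Cl6 at 1.72 Å at the reactant end. Next stands C8-Cl6 at 1.82 Å at the transition state, with a bond order of 0.85 for C8-Cl6. The guess of 2.12 Å for C8-Cl6 turned out 0.30 Å too long. The potential imitates ωB97M-V/def2-TZVPD. A shift fitted to DFT on related steps lowered the energy of the saddle point by three tenths of a kcal/mol.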